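Begin at the reactant end of the path, before any bond has started to change. The whole step, as drawn, is `C[C:3]#[N+:4][C-:8](c1cccnc1)[CH:9]=[CH2:7]>>C[C:3]1=[N:4][C:8](c2cccnc2)=[CH:9][CH2:7]1`. The step drawn here, read from left to right, is a 1,5-electrocyclisation of a C-vinyl nitrile ylide.

So what do you have on the left? Look at `[CH2:7]=[CH:9][C-:8]([N+:4]#[C:3]C)c1cccnc1` and walk along its chain of five labelled atoms: C3, N4, C8, C9, C7. C3 is triple-bonded to N4, and N4 is singly bonded to C8. N4 carries a formal positive charge and C8 a formal negative charge, so the molecule as a whole is neutral. C8-C9 is a single bond as drawn, and C9 is double-bonded to C7.

What sits on these atoms? C3 bears a methyl group. C8 bears a pyridine ring, attached through a ring carbon meta to the ring nitrogen. C9, next to C8, carries one hydrogen, and C7 is a methylene end with two hydrogens. N4 bears nothing beyond its two carbon neighbours.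

Now the right side, `C[C:3]1=[N:4][C:8](c2cccnc2)=[CH:9][CH2:7]1`. Where have the two ends of the chain gone? C3 and C7 are bonded to each other, so the chain has closed. The ring of this product has five members, four carbons and one nitrogen, and the formal charges are gone.

Which bonds change? C3-C7 forms; it is the one new bond, and no bond breaks as drawn. C3-N4 drops from a triple to a double bond. C9-C7 drops to a single bond. C8-C9 rises to a double bond. The double bond that stood between C9 and C7 now stands between C8 and C9.

And the groups? The methyl group stays on C3, which now holds C7 as well as N4. The pyridine ring stays on C8, which is now doubly bonded to C9 and singly bonded to N4. The hydrogens stay where they were: C7 keeps its two and C9 its one. None of the atoms of the pyridine ring carries a label in the reaction as drawn.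

A bond's progress is the share made of its change in Wiberg bond order from end to end of the path; the energies, electronic, in the gas phase, at B3LYP-D3(BJ)/def2-SVP, count from the minimum at the reactant end of the path. This step's barrier is 11.5 kcal/mol and its reaction energy -42.7 kcal/mol. The saddle point in numbers: C3-C7 2.42 Å (bond order 0.31). The forming bond has come 25% of its way at the saddle point; the 66 steps of its class computed alike show a median of 25%, eight of ten between 24% and 25%: this step lies at the upper edge of that span, within a point of its end. Up to a reaction energy of -42.9 kcal/mol, their median, these steps make up the more downhill half, with saddle points at a median of 24%; the other half at 25%: within a point of each other: in this class the two halves do not part; this step is of the less downhill half. Taken class by class, 154 classes computed alike: the classes' saddle points lie at a median of 26% in the third with the most downhill median reaction energies (-108.0 kcal/mol to -35.0 kcal/mol), 39% in the middle third, 51% in the third at the uphill end (-10.0 kcal/mol to +38.3 kcal/mol); this step's class, at -42.9 kcal/mol, belongs to the first third; for related steps textbooks know this direction, the more downhill the earlier the saddle point, as the Hammond postulate. Within one point of the median of this step's class: there lie eight of ten or more of its steps, and so much a next step of the class has to allow for. With the geometries unchanged, a better level, ωB97M-V/def2-TZVP, gives this step a reaction energy of -52.4 kcal/mol. At ωB97M-V/def2-TZVP the median reaction energy for this step's class would be about -51 kcal/mol in place of -42.9 kcal/mol.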